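In `O=[CH:5][O:1]/[N:4]=[N:8]\O>>O=[CH:5]/[N+:4](=[N:8]/O)[O-:1]`, a formyl group with C5 as its carbon sits on O1, and O1 sits on N4, one end of a nitrogen-nitrogen double bond whose other end, N8, bears a hydroxy group. In this step a carbon-nitrogen bond forms and a carbon-oxygen bond breaks; the steps of its class, steps that start from one molecule, taken from two public data sets and computed anew, all share this pattern of bonds between the same elements. Of a structure only the changing bonds, and which of them have an atom in common, decide on membership; 10 non-hydrogen atoms is the largest member's size.

What is the starting molecule? It is an open chain of six non-hydrogen atoms with no formal charge on any of them. C5 carries one hydrogen and a doubly bonded oxygen, and a single bond joins it to O1. O1 has two single bonds, one to C5 and one to N4.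

Which bonds change between the labelled atoms? C5-N4 forms and C5-O1 breaks. C5 and N4 share no bond in the reactant; O1 is their common neighbour. At the saddle point C5, O1 and N4 form a ring of three atoms, and N8 lies outside it.

What is new in the product? In `O=[CH:5]/[N+:4]([O-:1])=[N:8]/O`, N4 has three neighbours, C5, O1 and N8, and bears a formal positive charge. O1 is bonded to N4 alone and bears a formal negative charge.

The geometries come from B3LYP-D3(BJ)/def2-SVP; the barriers, electronic energies in the gas phase, count from the minimum at the reactant end of the path. 42.0 kcal/mol at M06-2X/def2-TZVP, 40.9 kcal/mol at ωB97M-V/def2-TZVP: this step's barrier moves by -1.1 kcal/mol between the two. In its class, 120 steps computed alike, the same change comes to -2.3 kcal/mol in the median and to between -3.1 kcal/mol and -0.2 kcal/mol in eight of ten: this step lies inside that span. For a next step computed alike expect the barrier at ωB97M-V/def2-TZVP within 2.1 kcal/mol of its barrier at M06-2X/def2-TZVP plus the class's median: the sum lay that near in eight of ten or more of the steps counted. With nothing added this step's barrier at M06-2X/def2-TZVP lies 1.1 kcal/mol from the one at ωB97M-V/def2-TZVP; the class's median brings it to 39.7 kcal/mol, which is 1.2 kcal/mol off: within the allowance; on this step the median added makes the miss larger, not smaller. This step is itself among the 120 steps counted.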